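How far has each new ring bond come at the transition state, and what does reaching it cost?

The reaction as drawn is `[CH:1]#[C:3]c1csc2c(c(C(O)=O)sc12)C.Fc1ccc(C[N:6]=[N+:4]=[N-:5])cc1>>[n:6]1(Cc2ccc(cc2)F)[n:4][n:5][c:3](-c2c3c(c(c(s3)C(O)=O)C)sc2)[cH:1]1`. In kind, the step is a cycloaddition of an azide to a terminal alkyne that gives the 1,4-triazole.

Which bonds have to change? Two bonds form, C1-N6 and C3-N5, and none breaks. C1 and C3 are the two alkyne carbons of the substrate. N6, N4 and N5 are the three azide nitrogens, with N4 in the middle.

Which groups stand on these atoms? C1 carries a hydrogen and nothing else. C3 is bonded to a ring carbon of a fused pair of five-membered sulfur rings, and the methyl group and the carboxylic acid group sit on the other ring of that pair. N6 carries the methylene of the fluorobenzyl group, and N5 is the terminal nitrogen, with no substituent. The two ends of the alkyne differ, and so do the two ends of the azide. Coordinates and energies were produced by a neural network potential named OrbMol v2. The potential stands in for ωB97M-V/def2-TZVPD. Energies and geometries both include a correction from a small network trained on related steps at the potential's target DFT level.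

Does that difference show in the two new bonds at the transition state? C3-N5 in the transition state, 2.21 Å, is longer than C1-N6, 2.06 Å. Set beside that picture, the computation yields a C1-N6 separation of 1.35 Å at the product end of the path and C3-N5 measuring 1.36 Å at the path's product end.

How much bonding do the two pairs of atoms share at the saddle point? Here charges and Wiberg bond orders were computed with GFN2-xTB. The two new contacts show a bond order of 0.30 for C1-N6 at the saddle point and a bond order of 0.24 for C3-N5.

What of the bonds that the partners bring with them? Inside the alkyne and the azide stand a bond order of 2.51 for C1-C3, a bond order of 1.45 for N6-N4 and a bond order of 2.12 for N4-N5.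

How high is the barrier? For the energies, the zero is the complex of both partners, with gas-phase electronic energy. The step demands an activation barrier of 25.6 kcal/mol. The start is one located arrangement of the partners, in one conformer, which need not be the lowest.

Where does the step end? For the whole step the calculation yields an energy of reaction of -69.7 kcal/mol, from one end of the path to the other.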